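How far along its path does the saddle point of this step lie, and does the step go with the others of its class?

Let us start with what can be read off the drawing: `C[C:1](=O)[O:3]/[C:4](C)=[CH:2]\[C:8](c1ccccc1)=[O:6]>>C[C:1](=O)[O:6]/[C:8](c1ccccc1)=[CH:2]\[C:4](C)=[O:3]`. The step drawn here, read from left to right, is a 1,5-shift of an acyl group between the two oxygens of an enol ester of a 1,3-dicarbonyl compound.

Go through the left-hand structure atom by atom. C1 is the carbonyl carbon of the acetyl group: it carries a methyl group and a doubly bonded oxygen that has no label, and its third bond goes to O3. That unlabelled oxygen stays on C1 in both structures. O3 links C1 to C4, so the ester oxygen is also the enol oxygen. C4 carries a methyl group and is doubly bonded to C2. C2 is the one reacting atom with a hydrogen on it, and it stands between C4 and C8. C8 carries a phenyl group and is doubly bonded to O6, so this end of the chain is a ketone.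

Now the right-hand structure. The acetyl group is on O6, and O6 is bonded to C8, which still carries its phenyl group. C8 is doubly bonded to C2, and C2 still has its hydrogen. C4 keeps its methyl group and is doubly bonded to O3, so this end is now the ketone. Both structures therefore have the same chain of five atoms, O3, C4, C2, C8 and O6, with the acetyl group on one end oxygen or the other. What differs is the carbon next to the ester oxygen: on the left it carries the methyl group, on the right the phenyl group.

Then the bonds. O6-C1 forms and O3-C1 breaks, and both of these end on C1, the carbon that passes from one oxygen to the other. Along the chain, C8-C2 rises to a double bond and C4-O3 rises to a double bond, while O6-C8 drops to a single bond and C2-C4 drops to a single bond. Six bonds change in all: one forms, one breaks, and four change their order. No hydrogen moves, and the methyl and phenyl groups stay on their carbons.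

So the question can be put precisely: at the saddle point, how far have O6-C1 and O3-C1 come, and where does that place this step among its like?

How far a bond has come means the share that it has made of its change in Wiberg bond order between the path's two ends; energies are electronic, at B3LYP-D3(BJ)/def2-SVP, in the gas phase, counted from the minimum at the reactant end of the path. This step's barrier is 11.9 kcal/mol and its reaction energy +0.2 kcal/mol. The saddle point in numbers: O6-C1 1.73 Å (bond order 0.48) and O3-C1 1.74 Å (bond order 0.47). On the mean the two forming and breaking bonds have come 51% of their way at the saddle point; the 73 steps of its class computed alike show a median of 50%, eight of ten between 49% and 51%: this step lies at the upper edge of that span. Of these steps the half with a reaction energy of +0.3 kcal/mol or under has its saddle points at a median of 50%, the other half at 51%: in this class the two halves do not part clearly; this step is of the half with the lower reaction energies. Its class beside two others computed alike, in the order of their median reaction energies; each gives that median and the median of how far the bonds have come at the saddle points: 196 steps of the kind a retro-Diels-Alder loss of dinitrogen from the bicyclic adduct of an azine and an alkene: -35.2 kcal/mol, 39%; 434 steps of the kind a 1,3-dipolar cycloaddition of an azide to an alkene: -21.0 kcal/mol, 35%; this step's own class, 73 steps: +0.3 kcal/mol, 50%.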